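Trust nothing the drawing cannot show, and begin with the drawing: `FC(F)(F)C[C:4]#[CH:7].C[S:5][OH:1]>>C[S@:5]([C:4](CC(F)(F)F)=[CH2:7])=[O:1]`. On the left stands a terminal alkyne. C7 is its end carbon and bears one hydrogen of its own. C4 is the inner carbon and bears a methylene group, and that methylene group bears a trifluoromethyl group. So the two alkyne carbons are unlike: one has a carbon substituent, the other has none. In the second partner, S5 bears a methyl group and O1, and O1 bears H1.

On the right, S5 still bears the methyl group and O1, and C4 has joined them as a third neighbour. Count the neighbours of S5: two on the left, three on the right. Count the hydrogens on C7: one on the left, two on the right, H1 among them. O1 carries no hydrogen on the right.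

As drawn, from left to right, this step is a syn addition of a sulfenic acid to an alkyne over five centres, giving the vinyl sulfoxide.

The drawing demands this much: C7-H1 forms, C4-S5 forms, O1-H1 breaks, S5-O1 rises to a double bond, and C7-C4 drops to a double bond. Sulfur goes to the carbon with the substituent, hydrogen to the end carbon. A drawing fixes where the atoms end up. Distances, heights and the order of events have to come from the calculation.

Here the level is B3LYP-D3(BJ)/def2-SVP in the gas phase, energies are told in electronic energy and a barrier is measured from the complex of the two partners, save where something else is named. The bond orders are of Wiberg's kind, in the IAO basis.

Take C7 and H1, then C4 and S5, then O1 and H1: how far apart do they stand? Once 4% of the stretch of the path in which the bonds change lies behind, the electronic energy at B3LYP-D3(BJ)/def2-SVP in the gas phase has come to 7.3 kcal/mol above the complex of the two partners; C7-H1 measures 1.92 Å (bond order 0.06), C4-S5 measures 2.82 Å (0.07), O1-H1 measures 0.98 Å (0.80).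

H1 is the atom to watch. But where does the transition state lie? The transition state is reached at 55% of the stretch of the path in which the bonds change, and judged by how far the bond changes have come, the transition state is early.

How high is that transition state? The calculation finds a barrier of 16.6 kcal/mol at B3LYP-D3(BJ)/def2-SVP in the gas phase, in electronic energy, above the complex of the two partners. Beside it stands a barrier of 19.1 kcal/mol at ωB97M-V/def2-TZVP//B3LYP-D3(BJ)/def2-SVP in the gas phase, in electronic energy, above the complex of the two partners.

Along the path the bonds change in one stage. Does H1 leave O1 and reach C7 together, or one after the other? Along the path O1-H1 and C7-H1 change together.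

And at the transition state itself, does either bond to H1 run ahead of the other? At the transition state, O1-H1 and C7-H1 are about equally far along.

Where on the stretch does each bond pass the middle of its change? C7-H1 reaches half of its change at 58% of the stretch of the path in which the bonds change; C4-S5 reaches half of its change at 57% of that stretch; and O1-H1 reaches half of its change at 58% of that stretch.

Look at O1-H1 once more: what remains of it, and what has become of C7-H1 and C4-S5? Once 100% of the stretch of the path in which the bonds change lies behind, the electronic energy at B3LYP-D3(BJ)/def2-SVP in the gas phase has come to 10.6 kcal/mol below the complex of the two partners; C7-H1 measures 1.10 Å (bond order 0.89), C4-S5 measures 1.99 Å (0.76), O1-H1 measures 1.98 Å (0.05).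

The path goes on beyond the point at 100% of that stretch: the energy there is still 6.3 kcal/mol above the minimum at the product end of the path. The calculation gives a -16.9 kcal/mol reaction energy at B3LYP-D3(BJ)/def2-SVP in the gas phase, in electronic energy, between the minima at the two ends of the path. Oxidised sulfur needs a larger basis than def2-SVP. On the same geometries the more reliable ωB97M-V/def2-TZVP gives this step a reaction energy of -24.2 kcal/mol.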